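`CC(C)(C)[N@@H+:6]([O-:4])[C:9](N)=O`

C9-O4 and N6-C9 are the two bonds to watch in `CC(C)(C)[N@@H+:6]([O-:4])[C:9](N)=O>>CC(C)(C)[NH:6][O:4][C:9](N)=O`. This step is classed by the bonds that change in it: a carbon-oxygen bond forms and a carbon-nitrogen bond breaks; the other members are steps that start from one molecule, taken from a public data set and computed anew, that share this pattern. Of a structure only the changing bonds, and which of them have an atom in common, decide on membership; 10 non-hydrogen atoms is the largest member's size.

The reactant is one overall neutral molecule with two formal charges on neighbouring atoms. N6 holds the positive charge and has four partners: the quaternary carbon of a tert-butyl group, one hydrogen, O4 and C9. With four different substituents, N6 is drawn as a stereocentre. O4 holds the negative charge, and N6 is its only partner. C9 is a carbonyl carbon: it has a double bond to an oxygen, a single bond to an amino group, and its third bond goes to N6. To a synthetic chemist, that makes C9 and its two substituents a carbamoyl group on nitrogen, with O4 one bond away from the same nitrogen. O4 and C9 are both bonded to N6, so the atom that gives up C9 and the atom that receives it are direct neighbours. In this step N6-C9 breaks and C9-O4 forms. In the product, O4 bridges N6 and C9, and N6 bears the tert-butyl group, its hydrogen and O4, with both formal charges gone.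

Measured from the minimum at the reactant end of the path, the two barriers share one level, B3LYP-D3(BJ)/def2-SVP in the gas phase, which also gave geometries and harmonic frequencies; in this class one molecule passes through the saddle point. Vibrations keep half a quantum each even at absolute zero: the zero-point energy; its change on the way to the saddle point goes into the barrier. A correction of -0.6 kcal/mol leads from this step's barrier of 24.0 kcal/mol in electronic energy to 23.4 kcal/mol with zero-point energy. Over 137 counted steps of the class: a median correction of -2.1 kcal/mol, -2.7 kcal/mol to -0.9 kcal/mol for four in five; this step's correction lies over that range. An estimate for a further step of the class: its electronic barrier with 2.1 kcal/mol taken off, give or take 1.2 kcal/mol; at least four counted steps in five bear that out. 24.0 kcal/mol less 2.1 kcal/mol leaves 21.9 kcal/mol; computed: 23.4 kcal/mol; the gap, 1.5 kcal/mol, lies outside the margin.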